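Which bonds have to be made and broken, atom by atom, in `O=[C:7]1[O:1][CH2:4][CH:5]=[CH:3][C@H:2]1c1ccccn1>>O=[C:7]=[O:1].c1ccc(/[CH:2]=[CH:3]\[CH:5]=[CH2:4])nc1`? As drawn, from left to right, this step is a retro-hetero-Diels-Alder loss of carbon dioxide from a 3,6-dihydro-2-pyranone to a diene. C2-C7 and C4-O1 are the two bonds that break, and no bond forms between atoms that are unjoined in the reactant. The reactant is a six-membered ring of C2, C3, C5, C4, O1 and C7, a cyclic ester in which C7 carries the carbonyl oxygen and is bonded to the ring oxygen O1. C2 stands between C3 and C7, is a stereocentre, and carries one hydrogen and a pyridine ring, attached through the pyridine carbon next to nitrogen. C4 is a methylene carbon bonded to O1, and C3 and C5 share the ring's double bond, each with one hydrogen. On the product side, C7 and O1 leave as carbon dioxide, in which O1-C7 rises to a double bond. The other product is an open chain of four carbons: C2-C3 rises to a double bond, C3-C5 drops to a single bond, and C5-C4 rises to a double bond. C4 is the methylene end of that chain, and C2 carries the pyridine ring, drawn cis to C5 across C2-C3. Barriers are heights above the reactant at its lowest located minimum; barriers are told in electronic energy, at B3LYP-D3(BJ)/def2-SVP; nothing was optimised in a solvent model: the gas-phase geometries are kept, and the energy in such a model is computed on them as they are. The barrier of this step is 40.4 kcal/mol in the gas phase, 40.5 kcal/mol in a conductor-like polarizable continuum model of toluene: a change of +0.1 kcal/mol. Among the steps counted for the class, 493 in all, the shifts centre on a median of -1.2 kcal/mol, with eight of ten inside -2.2 kcal/mol to -0.4 kcal/mol; this step belongs to those counted and lies above that span. As for a further step of this class, the barrier in the conductor-like model of toluene is estimated as the one in the gas phase less 1.2 kcal/mol, plus or minus 1.0 kcal/mol, the farthest that the span runs from its median; no error of a continuum model is in that margin, only the spread of the shift; with 1.0 kcal/mol of margin on 1.2 kcal/mol, eight cases of ten share the sign of the shift, while its size runs from -2.2 kcal/mol to -0.4 kcal/mol. This step's barrier by the rule is 40.4 kcal/mol less 1.2 kcal/mol, which is 39.2 kcal/mol; the barrier computed in the conductor-like model of toluene is 40.5 kcal/mol; the gap, 1.3 kcal/mol, lies outside the margin; with nothing taken off the gap would be 0.1 kcal/mol: on this step the rule does worse than leaving the barrier as it is. With the geometries unchanged, a better level, ωB97M-V/def2-TZVP, gives this step a gas-phase barrier of 47.7 kcal/mol.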